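I start at the reactant end of the path, where every bond stands as drawn. Here is the reaction: `CC/[CH:6]=[CH:9]/C(=[OH+])[C:7](C)=[CH2:3]>>CC[C@H:6]1[CH2:3][C+:7](C)C(O)=[CH:9]1`.

I walk along the left side. C3 is a methylene end, joined by a double bond to C7. C7 carries a methyl group. From C7 I move to an unlabelled carbon, the one that holds the oxygen, and that oxygen bears the formal plus charge. From this carbon I move to C9. C9 shares a double bond with C6, and C6 carries an ethyl group. So I have a chain of five carbons, with C3 at one end and C6 at the other.

Now the right side. C3 and C6 are joined, so a ring closes. The ring as drawn has five members. The formal plus charge now stands on C7. The carbon with the oxygen now shares a double bond with C9.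

I list the changes. C3-C6 forms, and it is the new bond. C3-C7 drops to a single bond. C9-C6 drops to a single bond. The carbon-oxygen double bond also drops to a single bond.

As drawn, from left to right, this step is a Nazarov cyclisation.

Along the path the bonds change in one stage.

I fix my measures now. The charges are IAO charges and the bond orders are of Wiberg's kind, in the IAO basis. Barriers are counted from the minimum at the reactant end of the path; unless something else is named they are given in electronic energy, in the gas phase, at B3LYP-D3(BJ)/def2-SVP.

I look at C3-C6, the bond between the two ends of the chain. At 50% of the stretch of the path in which the bonds change the electronic energy at B3LYP-D3(BJ)/def2-SVP in the gas phase is 15.2 kcal/mol above the minimum at the reactant end of the path, with C3-C6 at 2.17 Å (bond order 0.37).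

Where does the transition state lie? The transition state lies at 54% of the stretch of the path in which the bonds change.

How high is that point? The calculation gives a 15.3 kcal/mol barrier in electronic energy above the minimum at the reactant end of the path at B3LYP-D3(BJ)/def2-SVP in the gas phase. Beside it stands a 15.1 kcal/mol barrier in electronic energy above the minimum at the reactant end of the path at ωB97M-V/def2-TZVP//B3LYP-D3(BJ)/def2-SVP in the gas phase.

How far has the bond change come at the transition state? Judged by how far the bond change has come at the transition state, 40% (under 40% early, over 60% late), the transition state is central; the per cent of the stretch says where it lies on the way, which is another measure.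

At which point of the stretch does C3-C6 reach half of its change? C3-C6 reaches half of its change at 59% of the stretch of the path in which the bonds change.

I stay with C3-C6, the bond that closes the ring. At 96% of the stretch of the path in which the bonds change the electronic energy at B3LYP-D3(BJ)/def2-SVP in the gas phase is 0.0 kcal/mol above the minimum at the reactant end of the path, with C3-C6 at 1.58 Å (bond order 0.93).

The point at 96% of that stretch is not the path's end: its energy stands 6.3 kcal/mol above the minimum at the product end of the path.

The step shows a reaction energy in electronic energy between the minima at the two ends of the path at B3LYP-D3(BJ)/def2-SVP in the gas phase that comes to -6.3 kcal/mol.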